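`F[C:7]([CH:6]=[CH2:1])=[CH2:3].O=C1C=CC(=O)[CH:5]=[C:9]1Cl`

Student: When somebody quotes a barrier for this cycloaddition, how far does the number depend on the level at which it was evaluated?

Tutor: Let us begin with the bonds. Two new bonds have to be made, C1-C5 and C3-C9, and both join the diene `C=CC(=C)F` to the quinone `O=C1C=CC(=O)C(Cl)=C1`. With its labels the diene reads `F[C:7]([CH:6]=[CH2:1])=[CH2:3]`. C1 and C3 are its two methylene ends, C6 and C7 are the inner carbons, and the fluorine stands on C7. In the quinone, `O=C1C=CC(=O)[CH:5]=[C:9]1Cl`, C5 carries a hydrogen and C9 carries the chlorine, and the two are joined by a double bond.

Now follow the drawn structures through to the product, `O=C1C=CC(=O)[C@H:5]2[CH2:1][CH:6]=[C:7](F)[CH2:3][C@@:9]12Cl`. C1-C6 drops to a single bond. C7-C3 drops to a single bond. C5-C9 drops to a single bond. C6-C7 rises to a double bond. The product holds a new six-membered ring, made of the four diene carbons with C5 and C9. At the saddle point the reacting atoms form a ring of six atoms, and the approach is endo.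

That is what the drawing tells us. How high is the barrier, what does the step give back, and how far does each answer differ between levels? Here we need a convention: barriers are counted from the separated molecules; unless something else is named they are given in electronic energy, in the gas phase, at B3LYP-D3(BJ)/def2-SVP. The saddle point and the minima on both sides were optimised at that level, and every other level is a single point on those structures.

For the geometry's own level the calculation finds a barrier in electronic energy above the separated molecules at B3LYP-D3(BJ)/def2-SVP in the gas phase that comes to 9.3 kcal/mol. Beside it stands a reaction energy in electronic energy between the separate, relaxed molecules of the two sides at B3LYP-D3(BJ)/def2-SVP in the gas phase that comes to -43.8 kcal/mol.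

Keep the names in view and change the basis set alone. The result is a barrier in electronic energy above the separated molecules at B3LYP-D3(BJ)/6-31G(d)//B3LYP-D3(BJ)/def2-SVP in the gas phase that comes to 9.0 kcal/mol. As for the shift, in electronic energy in the gas phase, the change from B3LYP-D3(BJ)/def2-SVP to B3LYP-D3(BJ)/6-31G(d)//B3LYP-D3(BJ)/def2-SVP moves the barrier, counted from the separated molecules, by 0.2 kcal/mol, which counts as about the same. The step itself then has a reaction energy in electronic energy between the separate, relaxed molecules of the two sides at B3LYP-D3(BJ)/6-31G(d)//B3LYP-D3(BJ)/def2-SVP in the gas phase that comes to -42.4 kcal/mol.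

What comes out at the level whose name lacks the dispersion label? We obtain a barrier in electronic energy above the separated molecules at B3LYP/6-31G(d)//B3LYP-D3(BJ)/def2-SVP in the gas phase that comes to 21.9 kcal/mol. Against the geometry's own level, in electronic energy in the gas phase, the change from B3LYP-D3(BJ)/def2-SVP to B3LYP/6-31G(d)//B3LYP-D3(BJ)/def2-SVP raises the barrier, counted from the separated molecules, by 12.6 kcal/mol. The companion value is a reaction energy in electronic energy between the separate, relaxed molecules of the two sides at B3LYP/6-31G(d)//B3LYP-D3(BJ)/def2-SVP in the gas phase that comes to -31.5 kcal/mol.

One level remains, with the original basis set and another functional in its name. It yields a barrier in electronic energy above the separated molecules at ωB97X-D/def2-SVP//B3LYP-D3(BJ)/def2-SVP in the gas phase that comes to 13.3 kcal/mol, and for the step a reaction energy in electronic energy between the separate, relaxed molecules of the two sides at ωB97X-D/def2-SVP//B3LYP-D3(BJ)/def2-SVP in the gas phase that comes to -51.8 kcal/mol. And the shift here: in electronic energy in the gas phase, the change from B3LYP-D3(BJ)/def2-SVP to ωB97X-D/def2-SVP//B3LYP-D3(BJ)/def2-SVP raises the barrier, counted from the separated molecules, by 4.0 kcal/mol. Outside that comparison, ωB97M-V/def2-TZVP, which benchmarks usually find more accurate, gives this step a barrier of 15.9 kcal/mol and a reaction energy of -45.1 kcal/mol on the same geometries.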